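`Cl[C:9]#[N+:5][O-:8].CC(=O)/[CH:7]=[CH:1]/C(F)(F)F>>CC(=O)[C@H:7]1[O:8][N:5]=[C:9](Cl)[C@@H:1]1C(F)(F)F`

`Cl[C:9]#[N+:5][O-:8].CC(=O)/[CH:7]=[CH:1]/C(C)C>>CC(=O)[C@H:7]1[O:8][N:5]=[C:9](Cl)[C@@H:1]1C(C)C`

One class holds both reactions shown: taken from left to right as drawn, either one is a 1,3-dipolar cycloaddition of a nitrile oxide to an alkene.

The trifluoromethyl member carries a trifluoromethyl group on C1 where the isopropyl member carries an isopropyl group, and that is the single change between the two reactions. Each left-hand side holds two molecules. One is the nitrile oxide, a chain of C9, N5 and O8 with a chlorine on C9, a triple bond C9-N5, a positive charge on N5 and a negative charge on O8. The other is an alkene with a double bond C1-C7, an acetyl group on C7 and the changed group on C1. Each right-hand side holds one molecule, built on a five-membered ring of C7, O8, N5, C9 and C1. In both members, C9-C1 and O8-C7 are new bonds, and these two close the ring. The double bond C1-C7 drops to a single bond, the triple bond C9-N5 drops to a double bond, and both formal charges are gone. The changed group sits directly on C1, an atom whose bonds change: on the left-hand side at one end of the double bond, on the right-hand side on the ring carbon bonded to C9 and C7.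

Gas phase and electronic energy are common to the four reaction energies; one definition serves both members: right-hand side less left-hand side, taken between the separate, relaxed molecules of the two sides; the same structures, those optimised at B3LYP-D3(BJ)/def2-SVP, are used at both levels; a difference of 1.0 kcal/mol or less is too close to call; above that, the lower reaction energy is the more negative or less positive one.

The trifluoromethyl member's reaction energy at B3LYP-D3(BJ)/def2-SVP amounts to -52.7 kcal/mol, the isopropyl member's to -53.2 kcal/mol; the two differ by 0.5 kcal/mol: too close to call.

The trifluoromethyl member has a reaction energy of -59.5 kcal/mol at ωB97M-V/def2-TZVP, the isopropyl member one of -60.6 kcal/mol; the isopropyl member's reaction energy is the lower of the two, by 1.1 kcal/mol.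

On paper, the isopropyl member's reaction forwards and the trifluoromethyl member's backwards add up to an exchange, whose energy is the isopropyl member's reaction energy less the trifluoromethyl member's.

As the level changes, the trifluoromethyl member's reaction energy shifts by -6.8 kcal/mol, the isopropyl member's by -7.4 kcal/mol; the difference between the two changes by 0.6 kcal/mol, from -0.5 kcal/mol to -1.1 kcal/mol.

The count for this class covers 865 pairs built from 961 reactions: a reaction energy shifts by 7.1 kcal/mol in the median, a difference by 0.5 kcal/mol (sizes only); eight in ten differences change by 1.1 kcal/mol at most; ranking is possible at B3LYP-D3(BJ)/def2-SVP for 624 pairs: at ωB97M-V/def2-TZVP the ranking comes out the same in 542, opposite in none, too close to call in 82; this pair was itself counted.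

Looking ahead to the next pair of this class, take the difference as it stands at B3LYP-D3(BJ)/def2-SVP and use that value at ωB97M-V/def2-TZVP: eight pairs out of ten stay within 1.1 kcal/mol; the lower member stays the lower in 542 of 624 pairs that can be ranked; for a single reaction energy the median shift is 7.1 kcal/mol, two times the difference's 0.5 kcal/mol or more; the 1.1 kcal/mol reflects how the differences scatter, not how accurate either level is.

In this pair the difference changes by 0.6 kcal/mol, within the rule's 1.1 kcal/mol; at B3LYP-D3(BJ)/def2-SVP no lower member can be named, while at ωB97M-V/def2-TZVP the isopropyl member lies lower.

How often such an estimate holds was counted on some computed cases of the class; for further cases it may hold less often.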